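In `CCO[C@@H:3]([CH:4]=[CH2:5])[O:2][C:8](N(C)C)=[CH2:1]` the oxygen O2 links two carbons that each carry a heteroatom group. C8 bears a dimethylamino group and is doubly bonded to the methylene C1. C3 bears an ethoxy group and a vinyl unit made of C4 and C5. On the way to `CCO/[CH:3]=[CH:4]/[CH2:5][CH2:1][C:8](N(C)C)=[O:2]` the bond C1-C5 forms and the bond O2-C3 breaks. C8-O2 rises to a double bond, and C3-C4 rises to a double bond. C1-C8 drops to a single bond, and C4-C5 drops to a single bond. At the transition state the reacting atoms form a ring of six atoms in a chair shape.

The forecaster reasoned that the dimethylamino group pushes electron density toward C1 and stabilises positive character at C8. It reasoned that the ethoxy oxygen stabilises positive character at C3 while O2-C3 stretches. The barrier was therefore expected to lie under that of an unsubstituted allyl vinyl ether. The forecaster expected a clear release of energy, since a carbonyl of an amide replaces a carbon-carbon double bond.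

A convention comes before any energy: barriers are counted from the reactant at its lowest located minimum; unless something else is named they are given in electronic energy, in the gas phase, at ωB97M-V/def2-TZVP//B3LYP-D3(BJ)/def2-SVP. For this saddle point the calculation gives a barrier of 23.1 kcal/mol in electronic energy above the reactant at its lowest located minimum at ωB97M-V/def2-TZVP//B3LYP-D3(BJ)/def2-SVP in the gas phase. The blind forecast of 22.0 kcal/mol for the barrier in electronic energy above the reactant at its lowest located minimum at ωB97M-V/def2-TZVP//B3LYP-D3(BJ)/def2-SVP in the gas phase lies 1.1 kcal/mol under the calculated value and counts as a hit. On the energy of reaction, the blind forecast of -20.0 kcal/mol for the reaction energy in electronic energy between the separate, relaxed molecules of the two sides at ωB97M-V/def2-TZVP//B3LYP-D3(BJ)/def2-SVP in the gas phase lies 12.8 kcal/mol over the calculated value.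

The kind of energy is varied next. With vibrations at rest included, going from electronic energy to electronic energy with zero-point energy at B3LYP-D3(BJ)/def2-SVP in the gas phase moves the barrier, counted from the reactant at its lowest located minimum, by 0.5 kcal/mol, which counts as about the same. The enthalpy of activation is the difference in heat content between saddle point and reactant, thermal terms included. For it, going from electronic energy to enthalpy at B3LYP-D3(BJ)/def2-SVP in the gas phase lowers the barrier, counted from the reactant at its lowest located minimum, by 1.2 kcal/mol. The harmonic treatment leads to a barrier of 24.8 kcal/mol in free energy (harmonic, 1 atm) above the reactant at its lowest located minimum at ωB97M-V/def2-TZVP//B3LYP-D3(BJ)/def2-SVP in the gas phase. Treating the low modes differently yields a barrier of 23.7 kcal/mol in free energy (low modes after Grimme, 1 atm) above the reactant at its lowest located minimum at ωB97M-V/def2-TZVP//B3LYP-D3(BJ)/def2-SVP in the gas phase. The other standard state leaves a barrier of 24.8 kcal/mol in free energy (harmonic, 1 M) above the reactant at its lowest located minimum at ωB97M-V/def2-TZVP//B3LYP-D3(BJ)/def2-SVP in the gas phase.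

The level of theory is the next variable: with the saddle point and the minima on both sides kept as optimised at B3LYP-D3(BJ)/def2-SVP, the barrier in electronic energy above the reactant at its lowest located minimum in the gas phase comes to 16.3 kcal/mol at B3LYP-D3(BJ)/def2-SVP, 23.4 kcal/mol at M06-2X/def2-TZVP, 21.6 kcal/mol at ωB97X-D/6-311+G(d,p), 22.4 kcal/mol at ωB97X-D/def2-TZVP and 23.1 kcal/mol at ωB97M-V/def2-TZVP. Among the media, going from the gas phase to the SMD (solvation model based on density) continuum model of toluene at B3LYP-D3(BJ)/def2-SVP, in electronic energy, moves the barrier, counted from the reactant at its lowest located minimum, by 0.3 kcal/mol, which counts as about the same. Finally, going from the gas phase to the SMD (solvation model based on density) continuum model of acetonitrile at B3LYP-D3(BJ)/def2-SVP, in electronic energy, moves the barrier, counted from the reactant at its lowest located minimum, by 0.2 kcal/mol, which counts as about the same.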